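What happens when this diazo ketone meets this enamine, and how high is the barrier?

Good question, and the place to start is the ring of atoms in which the bonds change, read from the reaction as drawn: `CC(=O)[CH:6]=[N+:4]=[N-:9].CN(C)[CH:3]=[CH2:5]>>CC(=O)[C@H:6]1[N:4]=[N:9][C@H:3](N(C)C)[CH2:5]1`. At the saddle point the reacting atoms form a ring of five atoms: C6, N4, N9, C3 and C5. Three of its links exist in the reactants: C6-N4 and N4-N9 in the diazo ketone, C5-C3 in the enamine. The other two links are still missing there, and those are the ones to look for.

Take the diazo ketone. C6 carries one hydrogen and the acetyl group, and it is doubly bonded to N4. N4 is doubly bonded to N9, the end of the chain. As drawn, N4 bears a formal plus charge and N9 a formal minus charge. That makes a chain of three atoms with two open ends, C6 and N9.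

Now take the enamine. Its double bond joins C3, which bears the dimethylamino group and one hydrogen, to C5, a methylene end. That gives two open ends as well.

The product tells us how the ends pair up: C6 goes with C5, and N9 goes with C3. So C6-C5 forms and N9-C3 forms, both in the same step. C6-N4 drops to a single bond. C5-C3 drops to a single bond. In the product, N4 and N9 carry no formal charge, and a nitrogen-nitrogen double bond lies in the ring. That ring is five-membered, with three carbons and two nitrogens. C6 keeps the acetyl group, C3 keeps the dimethylamino group, and C5 is the methylene linking them.

That leaves the height of the pass between these structures.

No structure was relaxed in a solvent: each number there rests on single points at the gas-phase geometries and is set against the gas phase; energies are electronic, at B3LYP-D3(BJ)/def2-SVP, the barrier counted from the complex of the two partners; 0.5 kcal/mol or less counts as about the same. The calculation arrives at a barrier of 24.9 kcal/mol in the gas phase. For acetonitrile, the conductor-like model raises the barrier by 0.1 kcal/mol; SMD lowers it by 0.6 kcal/mol: the first counts as about the same as in the gas phase. For toluene, the conductor-like model leaves the barrier unchanged to the tenth of a kcal/mol; SMD lowers it by 0.6 kcal/mol: the first counts as about the same as in the gas phase. Between the two solvents in the conductor-like model the barrier differs by 0.1 kcal/mol, which counts as about the same. Charges are IAO charges. The labelled atoms are, as drawn, C6, N4 and N9 of the diazo ketone and C3 and C5 of the enamine: C6-C5 forms, N9-C3 forms, C6-N4 drops to a single bond and C5-C3 drops to a single bond. The labelled atoms bear 0.34 e less charge, whatever its sign, at the transition state than at the reactant end of the path. Of every 100 of the 7,221 steps computed alike whose labelled atoms bear over 0.10 e less charge, signs aside, at the transition state, acetonitrile in the conductor-like model lowers the barrier in 31, leaves it about the same in 37 and raises it in 32: this step is one of the 37 with about the same barrier; in SMD acetonitrile lowers this step's barrier.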